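Take the structure as drawn: `Cn1cncc1[C@H](OCc1ccc(C#N)cc1)c1cc[c:11]([C:8]#N)[c:4](-[c:6]2[c:3]([C:5](O)=[O:1])ccc[cH:10]2)[cH:7]1`. Put your finger on the cyano group at the far end of the ether arm. It sits on a benzene ring, and opposite it on that ring a methylene carbon leads to an ether oxygen. The oxygen brings you to a stereogenic carbon, which carries a hydrogen, an imidazole ring with a methyl group on nitrogen, and the central benzene ring. None of this arm takes part in what follows, and you may leave it behind. OrbMol v2 (a neural network potential) supplied the structures and energies. Walk on around the central ring until you reach C4, and cross C4-C6 onto the last benzene ring, the one with the carboxylic acid. You have arrived at the moving part, the link that joins these aromatic rings. Start and end are drawn alike, and nothing forms or breaks along the way.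

What sort of motion is this? The step is a biaryl-type turn through the plane. Which atoms flank the axis? Around C4-C6, C7 bears a hydrogen, C11 bears a cyano group, C10 bears a hydrogen and C3 bears an acyl carbon. And which of them must meet? Going through the plane brings C11 past C10 and C7 past C3. Does the acid sit still while its ring swings? The group joined through C3-C5 turns as well.

The drawing leaves the rest open. How far does the axis turn, how tight do the passing contacts get, does the frame give way, and what does the trip cost? The potential imitates ωB97M-V/def2-TZVPD. Begin with the turn itself. The twist about C4-C6 passes from about 45° through 19° in the transition structure to about 65°. The torsion angle C11-C4-C6-C3 measures -159° at the transition state. Does the frame give? C4-C6 passes from 1.49 Å in the form it leaves to 1.50 Å at the transition state and to 1.49 Å in the form it reaches. The angle C4-C6-C10 is 119° in the form it leaves, 119° in the transition structure and 117° in the form it reaches. How tight are the contacts? Where C11 passes C10, C8···H10 closes to 2.21 Å at the saddle point, and where C7 passes C3, H7···C5 closes to 2.20 Å in the transition state.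

Now for the cost. Barriers start from the starting form, as gas-phase electronic energy. You pay a climb of 11.1 kcal/mol to the saddle point. The path began from one initial conformer. Seen from the far side, the same saddle stands as a return barrier of 9.5 kcal/mol. Counted from the start, the final form is 1.6 kcal/mol higher. Only this passage was computed, not the one that brings C11 past C3.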